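What has to be known before any energy? First, what the drawings show. The two reactants are `CC(C)[C:4]1=[C:6](Cl)[C:9](=[O:8])[C:5](=[O:3])[O:10]1` and `CO[C:4]1=[C:6](Cl)[C:9](=[O:8])[C:5](=[O:3])[O:10]1`. Both carry chlorine on C6, O8 on C9 and O3 on C5, and they differ in the group on C4: isopropyl in one, methoxy in the other. Which bonds must go? C5 leaves with O3 as `[C-:5]#[O+:3]`, so O10-C5 breaks and C5-C9 breaks. What remains of the ring opens to `CC(C)[C:4](=[O:10])[C:6](Cl)=[C:9]=[O:8]` in the isopropyl member and `CO[C:4](=[O:10])[C:6](Cl)=[C:9]=[O:8]` in the methoxy member. Neither breaking bond touches C4, yet C4 is no bystander: while C6-C9 rises to a double bond and C5-O3 to a triple bond, O10-C4 rises to a double bond and C6-C4 drops to a single bond. The varied group therefore sits on an atom that keeps its neighbours and changes its bonding to them, directly beside O10.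

What might that group do? The forecaster reasoned that the methoxy oxygen would push electrons through the C4-C6 double bond toward the carbonyl at C9. It reasoned that this would hold the reactant down, and that the stabilisation would have to be paid back as the ring opened. An isopropyl group was thought to offer no such help to the reactant. The forecaster expected the isopropyl member to have the lower barrier, and it estimated the size of the gap.

For the energies, the level is ωB97M-V/def2-TZVP//B3LYP-D3(BJ)/def2-SVP in the gas phase and the energies are given in electronic energy, unless something else is named; a barrier is counted from the reactant at its lowest located minimum. The blind forecast that the isopropyl member would have the lower barrier does not hold: the barrier in electronic energy above the reactant at its lowest located minimum at ωB97M-V/def2-TZVP//B3LYP-D3(BJ)/def2-SVP in the gas phase for the methoxy member, 19.5 kcal/mol, is lower than that for the isopropyl member, 31.0 kcal/mol. As for the size of the gap, the blind forecast of 2.0 kcal/mol for the gap by which the isopropyl member would lie below the other, both barriers taken in electronic energy above the reactant at its lowest located minimum at ωB97M-V/def2-TZVP//B3LYP-D3(BJ)/def2-SVP in the gas phase, came out 13.5 kcal/mol too large. Set side by side in the calculation, the barrier in electronic energy above the reactant at its lowest located minimum at ωB97M-V/def2-TZVP//B3LYP-D3(BJ)/def2-SVP in the gas phase of the methoxy member lies 11.5 kcal/mol below that of the isopropyl member.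

A pair of barriers does not yet say where the two members part. What has to be inspected is the transition state of each, bond by bond. O10 stands next to C4. How long is O10-C5 at that point? In the computed structures, O10-C5 at the transition state of the isopropyl member, 2.16 Å, and that bond at the transition state of the methoxy member, 2.15 Å, are about the same. And the other breaking bond, C5-C9? Here C5-C9 at the transition state of the isopropyl member, 2.16 Å, is longer than that bond at the transition state of the methoxy member, 2.03 Å.

Lengths are one measure and bond orders another, and the bond orders are of Wiberg's kind, in the IAO basis, at B3LYP-D3(BJ)/def2-SVP. How far have the two breaking bonds come? In the calculation, the mean share of their change in bond order that the two breaking bonds have made at the transition state of the isopropyl member, 74%, is larger than that at the transition state of the methoxy member, 68%. How evenly do they change? On that count, the synchronicity at the transition state of the isopropyl member, 0.90, is larger than that at the transition state of the methoxy member, 0.83. Within the methoxy member, O10-C5 is further along than C5-C9 at the transition state of the methoxy member. Where on the path do these saddle points stand? The computed answer is that the transition state is late in both members.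

Where does the step end? For the two sides of the reaction, the reaction energy in electronic energy between the separate, relaxed molecules of the two sides at ωB97M-V/def2-TZVP//B3LYP-D3(BJ)/def2-SVP in the gas phase for the methoxy member, 6.2 kcal/mol, is lower than that for the isopropyl member, 19.0 kcal/mol. Does the picture depend on the single-point level? At the level of the geometries, the barrier in electronic energy above the reactant at its lowest located minimum at B3LYP-D3(BJ)/def2-SVP in the gas phase for the methoxy member, 20.2 kcal/mol, is lower than that for the isopropyl member, 30.7 kcal/mol.

Does the C5-C9 distance at the transition state go along with the barrier?

In this pair the lower barrier in electronic energy above the reactant at its lowest located minimum at ωB97M-V/def2-TZVP//B3LYP-D3(BJ)/def2-SVP in the gas phase goes with the shorter C5-C9 distance at the transition state.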